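On the board you have `C[C:3](C#N)=[N+:9]=[N-:7].C1CC[C:4](=[S:5])CC1>>C[C@@:3]1(C#N)[N:9]=[N:7][C:4]2(CCCCC2)[S:5]1`. Read the groups at the reacting atoms: C3 carries a methyl group and a cyano group, and C4 stands in a carbon ring. The step drawn here, read from left to right, is a 1,3-dipolar cycloaddition of a diazo compound to a thiocarbonyl group. What is the diazo compound here? It is `C[C:3](C#N)=[N+:9]=[N-:7]`, with C3 joined to the central nitrogen N9, which bears the formal positive charge, and with the formal negative charge on the terminal nitrogen N7. And the thiocarbonyl molecule? It is cyclohexanethione, `[S:5]=[C:4]1CCCCC1`, with S5 double-bonded to C4. Which new bonds do you draw? Two: C3-S5 closes between the diazo carbon and sulfur, and N7-C4 closes between the terminal nitrogen and the ring carbon. What becomes of the drawn double bonds at the reacting carbons? C3-N9 drops to a single bond, and S5-C4 drops to a single bond. You arrive at `C[C@@:3]1(C#N)[N:9]=[N:7][C:4]2(CCCCC2)[S:5]1`, where a new ring of C3, S5, C4, N7 and N9 shares C4 with the carbon ring as a spiro centre. C3 now holds four different substituents: the methyl group, the cyano group, S5 and N9. The barriers told here are electronic energies, all at B3LYP-D3(BJ)/def2-SVP; a solvent model enters by single points alone, on the geometries optimised in the gas phase; a barrier is counted from the separated molecules. From the gas phase to a conductor-like polarizable continuum model of acetonitrile this step's barrier goes from 3.7 kcal/mol to 6.2 kcal/mol, a shift of +2.5 kcal/mol with the change of medium. Among the steps counted for the class, 46 in all, the median shift of the barrier is +1.8 kcal/mol; eight of ten lie between +0.8 kcal/mol and +2.6 kcal/mol; this step, itself counted, lies within that span. If a further step of this class is in question, add 1.8 kcal/mol to its barrier in the gas phase to estimate the one in the conductor-like model of acetonitrile; the margin that goes with the estimate is 1.0 kcal/mol, the farthest that the span runs from its median; the margin tells how well the one medium's barrier can stand in for the other's, nothing on the continuum model's accuracy; at 1.0 kcal/mol the margin is over half of the median's 1.8 kcal/mol: the rule says which way the barrier shifts rather than how far. Worked through for this step, 3.7 kcal/mol plus 1.8 kcal/mol equals 5.5 kcal/mol, beside 6.2 kcal/mol computed in the conductor-like model of acetonitrile; the gap, 0.7 kcal/mol, lies inside the margin; had nothing been added, 2.5 kcal/mol would lie between the two.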